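`CC(=O)O/[CH:7]=[CH:9]/[CH:3]=[CH:2]/C.O=C(C(F)(F)F)[CH:1]=[CH2:4]`

What does it take to make the bonds C2-C4 and C7-C1 in `CC(=O)O/[CH:7]=[CH:9]/[CH:3]=[CH:2]/C.O=C(C(F)(F)F)[CH:1]=[CH2:4]>>CC(=O)O[C@@H:7]1[CH:9]=[CH:3][C@H:2](C)[CH2:4][C@H:1]1C(=O)C(F)(F)F`, and how high is the barrier of this step?

The step drawn here, read from left to right, is a Diels-Alder reaction.

C2-C4 and C7-C1 are the two bonds that have to be made, and no bond is broken outright. C9-C7 drops to a single bond, C2-C3 drops to a single bond and C4-C1 drops to a single bond, while C3-C9 rises to a double bond.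

The four carbons C7, C9, C3 and C2 belong to `C/[CH:2]=[CH:3]/[CH:9]=[CH:7]/OC(C)=O`, a diene with its double bonds at C9-C7 and C2-C3, joined through the single bond C3-C9. Both double bonds are drawn trans. C7 carries an acetoxy group through its oxygen, C2 carries a methyl group, and C9 and C3 carry one hydrogen each. The other partner, `[CH2:4]=[CH:1]C(=O)C(F)(F)F`, is a vinyl ketone with its double bond at C4-C1. C4 is a methylene end, and C1 bears a trifluoroacetyl group, a carbonyl carbon joined to a trifluoromethyl group. The methyl-bearing end C2 meets the methylene end C4, and the acetoxy-bearing end C7 meets C1.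

At the saddle point the reacting atoms C7, C9, C3, C2, C4 and C1 form a ring of six atoms; the approach is exo and the diene is s-cis.

The product `CC(=O)O[C@@H:7]1[CH:9]=[CH:3][C@H:2](C)[CH2:4][C@H:1]1C(=O)C(F)(F)F` has a new carbocycle of six atoms with one double bond, at C3-C9. The acetoxy group on C7, the methyl group on C2 and the trifluoroacetyl group on C1 now stand on saturated ring carbons, each a stereocentre as drawn, and C4 is a ring methylene.

Gas phase, electronic energies, barriers from the separated molecules; the geometries come from B3LYP-D3(BJ)/def2-SVP.

At M06-2X/def2-TZVP this step's barrier is 13.1 kcal/mol, at ωB97M-V/def2-TZVP 14.0 kcal/mol: a move by +0.9 kcal/mol.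

In its class, 3,831 steps computed alike, the same change comes to +0.7 kcal/mol in the median and to between -0.2 kcal/mol and +1.2 kcal/mol in eight of ten: this step lies inside that span.

What to allow for on a next step of this class computed alike: 0.9 kcal/mol around the barrier at M06-2X/def2-TZVP with the class's median added, as in eight of ten or more of these steps.

Tried on this step: 13.8 kcal/mol expected, 14.0 kcal/mol found at ωB97M-V/def2-TZVP: off by 0.2 kcal/mol, inside the allowance.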